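`C[C:4](=[S:8])[O:6][c:3]1ccccc1Oc1ccccc1>>C[C:4]([S:8][c:3]1ccccc1Oc1ccccc1)=[O:6]` is the phenoxy member, and `C[C:4](=[S:8])[O:6][c:3]1ccccc1-c1cc(F)cc(F)c1>>C[C:4]([S:8][c:3]1ccccc1-c1cc(F)cc(F)c1)=[O:6]` is the 3,5-difluorophenyl member.

One class holds both reactions shown: taken from left to right as drawn, either one is a 1,3 shift of an aryl group from oxygen to sulfur in O-aryl thiono compounds.

The single change between the two reactions is one group: a phenoxy group in the phenoxy member, a 3,5-difluorophenyl group in the 3,5-difluorophenyl member. In the phenoxy member, an oxygen atom links an unsubstituted phenyl ring to the central benzene ring. In the 3,5-difluorophenyl member, a carbon-carbon bond joins the two rings directly, and the outer ring carries two fluorine atoms. On the left-hand side of each reaction stands a thiocarbonyl compound: C4 bears a methyl group and is double-bonded to S8, and O6 links C4 to the benzene ring at C3. On the right-hand side stands a carbonyl compound: C4 is double-bonded to O6, and S8 links C4 to the benzene ring at C3. In both reactions, C3-S8 is the new bond and C3-O6 is lost, while C4-S8 drops to a single bond and O6-C4 rises to a double bond. On each side of each reaction, the changed group stands on the ring carbon next to C3, an atom whose bonds change. That ring carbon is bonded to C3 and to none of C4, O6 and S8.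

Both reaction energies are defined alike: the difference between the reactant and the product, each at its lowest located minimum, with the left-hand side subtracted; the structures of reactants and products were optimised once, at B3LYP-D3(BJ)/def2-SVP, and both levels use them; lower means more negative or less positive, and a lower member is named only where the two differ by more than 1.0 kcal/mol; the reaction energies compared are electronic ones, for the gas phase.

At M06-2X/def2-TZVP, -11.6 kcal/mol is computed as the reaction energy of the phenoxy member, -9.4 kcal/mol as that of the 3,5-difluorophenyl member, so that the phenoxy member lies 2.2 kcal/mol lower.

The phenoxy member has a reaction energy of -13.3 kcal/mol at ωB97M-V/def2-TZVP, the 3,5-difluorophenyl member one of -10.9 kcal/mol; the difference comes to 2.4 kcal/mol, and the lower value belongs to the phenoxy member.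

Run the 3,5-difluorophenyl member's reaction forwards and the phenoxy member's backwards, on paper: the energy of that exchange is the 3,5-difluorophenyl member's reaction energy less the phenoxy member's.

Putting ωB97M-V/def2-TZVP in place of M06-2X/def2-TZVP shifts the phenoxy member's reaction energy by -1.7 kcal/mol and the 3,5-difluorophenyl member's by -1.5 kcal/mol; the difference reads +2.2 kcal/mol at M06-2X/def2-TZVP and +2.4 kcal/mol at ωB97M-V/def2-TZVP and so changes by 0.2 kcal/mol.

Within the class (160 counted pairs from 145 reactions), the median shift of a reaction energy is 1.3 kcal/mol in size, the median change of a difference 0.1 kcal/mol; eight in ten differences change by 0.2 kcal/mol or less; a lower member is named at M06-2X/def2-TZVP in 52 pairs; at ωB97M-V/def2-TZVP that member stays lower in 50, gives way in none, and the call is too close in 2; this pair was itself counted for the class.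

Given a further pair from this class, take the difference at ωB97M-V/def2-TZVP to be its value at M06-2X/def2-TZVP: within 0.2 kcal/mol of that value eight times out of ten; the lower member stays the lower in 50 of 52 pairs that can be ranked; one reaction energy alone shifts by 1.3 kcal/mol in the median, at least double the 0.1 kcal/mol of a difference; whether either level is right in itself, these counts do not say.

For this pair the rule is off by 0.2 kcal/mol, a miss within the 0.2 kcal/mol that covers eight pairs in ten; at M06-2X/def2-TZVP as at ωB97M-V/def2-TZVP, the lower reaction energy belongs to the phenoxy member.

How often such an estimate holds was counted on some computed cases of the class; for further cases it may hold less often.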